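`CC(=O)O[C@H]1C[C@@H:1]2[CH:5]=[N:2][C@@:6]1(C)[N:3]=[N:8]2`

I start with the drawing. C6 is a bridgehead carbon and it carries a methyl group. The ring carbon bonded to C6 carries the acetoxy group. C1 is the other bridgehead. It carries one hydrogen and is bonded to a methylene carbon. N3 and N8 form one bridge, doubly bonded to each other. C5 and N2 form another, also doubly bonded. The methylene carbon and the acetoxy-bearing carbon form the third.

Here is the step as I write it: `CC(=O)O[C@H]1C[C@@H:1]2[CH:5]=[N:2][C@@:6]1(C)[N:3]=[N:8]2>>CC(=O)O[C@H]1C[CH:1]=[CH:5][N:2]=[C:6]1C.[N:8]#[N:3]`

As drawn, from left to right, this step is a retro-Diels-Alder loss of dinitrogen from the bicyclic adduct of an azine and an alkene.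

Now I read off the changes, one bond at a time. C6-N3 breaks. N8-C1 breaks. N3-N8 rises to a triple bond, and the pair N3 and N8 leaves as dinitrogen. C1-C5 rises to a double bond. C6-N2 rises to a double bond. C5-N2 drops to a single bond. The ring left behind has six atoms, one of them nitrogen.

That settles the bonds. The energy is still open. How high is the saddle point? From where do I count it? Does the number move when I change the level? Does it move when I change the medium?

I need an energy now, and a convention for it. What follows is electronic energy at ωB97M-V/def2-TZVP on geometries from B3LYP-D3(BJ)/def2-SVP in the gas phase wherever nothing else is named, with each barrier counted from the reactant at its lowest located minimum.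

The saddle point of this step has a barrier of 10.6 kcal/mol in electronic energy above the reactant at its lowest located minimum at ωB97M-V/def2-TZVP//B3LYP-D3(BJ)/def2-SVP in the gas phase.

Next, the starting point. The path has a minimum at its reactant end, a starting point of its own. The same saddle point has a barrier of 9.9 kcal/mol in electronic energy above the minimum at the reactant end of the path at ωB97M-V/def2-TZVP//B3LYP-D3(BJ)/def2-SVP in the gas phase.

Now I keep the geometries and change the level. On the geometries optimised at B3LYP-D3(BJ)/def2-SVP, the saddle point's and those of the minima on both sides, the barrier in electronic energy above the reactant at its lowest located minimum in the gas phase comes to 6.5 kcal/mol at B3LYP-D3(BJ)/def2-SVP, 6.5 kcal/mol at B3LYP/6-31G(d), 9.5 kcal/mol at M06-2X/6-311+G(d,p), 9.3 kcal/mol at M06-2X/def2-TZVP and 10.6 kcal/mol at ωB97M-V/def2-TZVP.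

I hold each one against the geometry's own level. In electronic energy in the gas phase, the change from B3LYP-D3(BJ)/def2-SVP to B3LYP/6-31G(d)//B3LYP-D3(BJ)/def2-SVP moves the barrier, counted from the reactant at its lowest located minimum, by 0.1 kcal/mol, which counts as about the same. Next, in electronic energy in the gas phase, the change from B3LYP-D3(BJ)/def2-SVP to M06-2X/6-311+G(d,p)//B3LYP-D3(BJ)/def2-SVP raises the barrier, counted from the reactant at its lowest located minimum, by 3.0 kcal/mol. Then, in electronic energy in the gas phase, the change from B3LYP-D3(BJ)/def2-SVP to M06-2X/def2-TZVP//B3LYP-D3(BJ)/def2-SVP raises the barrier, counted from the reactant at its lowest located minimum, by 2.8 kcal/mol.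

Last comes the medium. I have two solvents and two continuum models, and I take them one at a time. Going from the gas phase to a conductor-like polarizable continuum model of acetonitrile at B3LYP-D3(BJ)/def2-SVP, in electronic energy, raises the barrier, counted from the reactant at its lowest located minimum, by 1.8 kcal/mol. Next, going from the gas phase to the SMD (solvation model based on density) continuum model of acetonitrile at B3LYP-D3(BJ)/def2-SVP, in electronic energy, raises the barrier, counted from the reactant at its lowest located minimum, by 2.1 kcal/mol. Then, going from the gas phase to a conductor-like polarizable continuum model of toluene at B3LYP-D3(BJ)/def2-SVP, in electronic energy, moves the barrier, counted from the reactant at its lowest located minimum, by 1.0 kcal/mol, which counts as about the same. And finally, going from the gas phase to the SMD (solvation model based on density) continuum model of toluene at B3LYP-D3(BJ)/def2-SVP, in electronic energy, moves the barrier, counted from the reactant at its lowest located minimum, by 1.0 kcal/mol, which counts as about the same.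

Where does the step lead?

The step has a -36.9 kcal/mol reaction energy in electronic energy between the minima at the two ends of the path at ωB97M-V/def2-TZVP//B3LYP-D3(BJ)/def2-SVP in the gas phase.

The step shows a -35.3 kcal/mol reaction energy in electronic energy between the minima at the two ends of the path at B3LYP-D3(BJ)/def2-SVP in the gas phase.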